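Notes to self on this step, read off the drawings. The alkene `[CH2:6]=[C:8](C)C` has a methylene end, C6, and a carbon C8 that bears two methyl groups. The other reactant, `[CH3:2][C:9](N)(N)[NH2:4]`, has a central carbon C9 that bears three amino groups and the methyl carbon C2. One of those amino groups holds N4 and H4. The products are `[NH:4]=[C:9](N)N` and `C[C:8](C)([CH3:6])[CH3:2]`. Two bonds form, C6-H4 and C8-C2. Two bonds break, H4-N4 and C2-C9. C9-N4 rises to a double bond, and C8-C6 drops to a single bond. The six reacting atoms C6, C8, C2, C9, N4 and H4 make up the ring at the transition state.

What would one guess with only the drawings in hand? The forecaster reasoned that handing a methyl carbon from one partner to the other is costly, because a saturated carbon should bridge two partners only with difficulty. It thought the two methyl groups on C8 would make things harder. The forecaster argued that the amino lone pairs would feed the growing carbon-nitrogen double bond and so bring the barrier under that of an all-hydrocarbon case. The hydrogen was expected to move easily. The forecaster pictured a well-developed C6-H4 contact at the saddle point, and it thought that C2-C9 would be stretched but still appreciably bonded. It concluded that C6-H4 would be further along than C2-C9.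

The RGD1 data set gives the saddle point and the energies: electronic energies at B3LYP-D3/TZVP in the gas phase, each side as the set optimised it, each molecule on its own. Ours, on the set's geometries, are the bond orders (Wiberg, IAO basis) and the IAO charges, at B3LYP-D3(BJ)/def2-SVP. The set assigned the saddle point to this reaction with a trained classifier, and it reports no path followed from it at a DFT level.

How long are the four bonds at the saddle point? The optimised structure has C6-H4 at 1.86 Å and C8-C2 at 2.51 Å and H4-N4 at 1.06 Å and C2-C9 at 2.77 Å at the transition state. For the hydrogen contact, the forecast of 1.45 Å for C6-H4 is 0.41 Å shorter than the calculated value. On the breaking carbon-carbon bond: the forecast of 2.25 Å for C2-C9 is 0.52 Å shorter than the calculated value.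

How far has each bond come? On the breaking side, the bond order of C2-C9 at the transition state, 0.12, is smaller than that of H4-N4, 0.75. On the forming side, the bond order of C8-C2 at the transition state, 0.33, is larger than that of C6-H4, 0.13. In shares of change, C2-C9 stands at 88% of its change in bond order at the transition state, and C8-C2 stands at 33% of its change in bond order. The forecast that C6-H4 would be further along than C2-C9 at the transition state does not hold: at the transition state, C2-C9 is further along than C6-H4; by the shares of their change, 88% for C2-C9 and 13% for C6-H4. The two bonds that only change order show a bond order of 1.33 for C9-N4 and a bond order of 1.55 for C8-C6. Which side does the saddle point look like? Over the set, the four forming and breaking bonds have made 38% of their change in bond order on average, and the transition state is early.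

Now the energies. The climb comes out as a 69.0 kcal/mol barrier above the separate reactants. Against that number, the blind forecast of 58.0 kcal/mol for the barrier lies 11.0 kcal/mol under the calculated value. Comparing the two sides, the calculation gives a reaction energy of -23.4 kcal/mol. The way back has a 92.5 kcal/mol reverse barrier above the separate products.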